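In `C[C:4](N)=[O:3].C/[N:2]=[CH:7]\N>>C[N:2]1[C:4](C)(N)[O:3][CH:7]1N`, N2-C4 forms, C7-O3 forms, C4-O3 drops to a single bond and C7-N2 drops to a single bond. What changes in this step is this: a carbon-nitrogen bond forms, a carbon-oxygen bond forms, a carbon-nitrogen double bond becomes a single bond and a carbon-oxygen double bond becomes a single bond; the class of this step holds steps that start from two molecules, taken from a public data set and computed anew, that share one pattern of such changes with it. Of a structure only the changing bonds, and which of them have an atom in common, decide on membership; 9 non-hydrogen atoms is the largest member's size. The left-hand molecule is acetamide: C4 is its carbonyl carbon, double-bonded to O3, and it carries a methyl group and an amino group. The right-hand molecule is a formamidine: N2 carries a methyl group and is double-bonded to C7, and C7 carries one hydrogen and an amino group. Neither molecule has a formal charge. The pairing of atoms is crosswise: the nitrogen of the right-hand double bond goes to the carbon of the carbonyl group, and the carbonyl oxygen goes to the carbon of the right-hand double bond. At the saddle point the reacting atoms form a ring of four atoms. The product is a single molecule, and what is new in it is a ring through N2, C4, O3 and C7, in which O3 and N2 each bridge C4 and C7. C4 now bears its methyl and amino groups plus N2 and O3, all by single bonds; C7 bears its hydrogen and amino group plus N2 and O3; N2 bears its methyl group plus C4 and C7. Both barriers are electronic energies in the gas phase, counted from the separated molecules, on geometries from B3LYP-D3(BJ)/def2-SVP. From B3LYP/def2-SVP to B3LYP-D3(BJ)/def2-SVP this step's barrier goes from 42.1 kcal/mol to 36.2 kcal/mol: by -5.9 kcal/mol. Eight of ten of the 88 steps of its class computed alike show a move between -5.9 kcal/mol and -3.9 kcal/mol, with a median of -4.7 kcal/mol: this step lies at the lower edge of that span. Take the barrier at B3LYP/def2-SVP of a next step computed alike and add the median of its class; the barrier at B3LYP-D3(BJ)/def2-SVP should lie within 1.2 kcal/mol of that: it held in eight of ten or more of these steps. With nothing added this step's barrier at B3LYP/def2-SVP lies 5.9 kcal/mol from the one at B3LYP-D3(BJ)/def2-SVP; the class's median brings it to 37.4 kcal/mol, which is 1.2 kcal/mol off: within the allowance. This step is one of the 88 steps counted.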